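`C[C@H:9]1[CH:3]=[C:2](C2CCC2)[CH2:1][S:6]1(=O)=O>>C/[CH:9]=[CH:3]/[C:2](C1CCC1)=[CH2:1].O=[S:6]=O`

`CC(=O)[C:2]1=[CH:3][C@H:9](C)[S:6](=O)(=O)[CH2:1]1>>CC(=O)[C:2](/[CH:3]=[CH:9]/C)=[CH2:1].O=[S:6]=O`

Taken from left to right as drawn, each of the two reactions is a cheletropic loss of sulfur dioxide from a 3-sulfolene to a diene.

The single change between the two structures is the group on C2: a cyclobutyl group in the cyclobutyl member, an acetyl group in the acetyl member. The left-hand side of each reaction is one molecule, built on a five-membered ring of four carbons and one sulfur. In that ring S6 bears two oxygens and is bonded to C1 and C9, and C2 is double-bonded to C3. The right-hand side is two molecules: an open-chain diene with the carbon chain C1, C2, C3, C9, and sulfur dioxide, which carries S6. In both members C9-S6 and C1-S6 break, and the ring is gone. C2-C1 rises to a double bond, C9-C3 rises to a double bond, and C3-C2 drops to a single bond. C9 is a stereocentre on the left-hand side; on the right-hand side it is a carbon of the double bond C9-C3, drawn trans. The changed group sits on C2 on both sides, on an atom whose bonds change. On the left-hand side C2 stands next to C1 and C3, two bonds from S6. On the right-hand side it is an inner carbon of the diene, next to the methylene end C1.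

What is compared throughout is the electronic reaction energy at B3LYP-D3(BJ)/def2-SVP; the four numbers rest on the structures optimised in the gas phase; either member's reaction energy is a difference between the separate, relaxed molecules of the two sides: right-hand side less left-hand side; which member has the lower, that is the more negative, reaction energy is said only for differences above 1.0 kcal/mol.

In the gas phase the cyclobutyl member shows a reaction energy of 10.0 kcal/mol, the acetyl member one of 10.8 kcal/mol, 0.8 kcal/mol from each other: no lower member is named.

Taken in a conductor-like polarizable continuum model of toluene, the reaction energy is 11.8 kcal/mol in the cyclobutyl member's case and 13.0 kcal/mol in the acetyl member's, so that the cyclobutyl member lies 1.2 kcal/mol lower.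

On paper, the acetyl member's reaction forwards and the cyclobutyl member's backwards add up to an exchange, whose energy is the acetyl member's reaction energy less the cyclobutyl member's.

Putting the conductor-like model of toluene in place of the gas phase shifts the cyclobutyl member's reaction energy by +1.8 kcal/mol and the acetyl member's by +2.2 kcal/mol; that takes the difference from +0.8 kcal/mol to +1.2 kcal/mol: a change of 0.4 kcal/mol.

From 285 reactions of this class 365 pairs were formed and counted: a pair's difference changes by a median of 0.2 kcal/mol, against 1.7 kcal/mol for a reaction energy alone, both as sizes; in eight pairs out of ten the change is 0.5 kcal/mol or less; for the 269 pairs that can be ranked in the gas phase, the ranking in the conductor-like model of toluene is the same in 262, reversed in none and too close to call in 7; this pair is one of the pairs counted for the class.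

On a further pair from this class, take the difference as it stands in the gas phase and use that value in the conductor-like model of toluene: eight pairs out of ten stay within 0.5 kcal/mol; the ranking is kept in 262 of 269 ranked pairs; for a single reaction energy the median shift is 1.7 kcal/mol: at least twice a difference's 0.2 kcal/mol; the 0.5 kcal/mol reflects how the differences scatter, not how accurate the continuum model is.

This pair: a change of 0.4 kcal/mol in the difference, within the 0.5 kcal/mol that covers eight pairs in ten; in the gas phase no lower member can be named, while in the conductor-like model of toluene the cyclobutyl member lies lower.

How often such an estimate holds was counted on some computed cases of the class; for further cases it may hold less often.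

B3LYP-D3(BJ)/def2-SVP puts the gas-phase reaction energies too low: on the same geometries ωB97M-V/def2-TZVP gives +18.8 kcal/mol for the cyclobutyl member and +20.2 kcal/mol for the acetyl member.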